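Which bonds have to be made and broken in `CC[S@+:4]([CH2:7][CH3:6])[CH-:2]C#N>>[CH2:6]=[CH2:7].CC[S:4][CH2:2]C#N`? H6-C2 forms, H6-C6 breaks and C7-S4 breaks, and C6-C7 rises to a double bond. H6 passes from C6 to C2, the carbon that bears the cyano group, and S4 keeps C2 and the other ethyl group. The step drawn here, read from left to right, is an alpha',beta elimination of a free sulfonium ylide over five centres, the ylide carbon taking the beta hydrogen, giving an alkene and a sulfide.

What stands behind any number for this step? The saddle point and the minima on both sides were optimised at B3LYP-D3(BJ)/def2-SVP, and each other level is a single point on those geometries. Three things have to be known. How high is the barrier at the level of the optimisation? What do the other levels give for this one saddle point? And how far does each of them stand from that first value? Unless the sentence names something else, read every energy as electronic energy at B3LYP-D3(BJ)/def2-SVP in the gas phase and every barrier as measured from the reactant at its lowest located minimum.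

The optimised structures themselves carry a 19.4 kcal/mol barrier in electronic energy above the reactant at its lowest located minimum at B3LYP-D3(BJ)/def2-SVP in the gas phase. A sceptic asks next what a change of basis set alone brings, and on those geometries the answer is a 23.5 kcal/mol barrier in electronic energy above the reactant at its lowest located minimum at B3LYP-D3(BJ)/def2-TZVP//B3LYP-D3(BJ)/def2-SVP in the gas phase. What about another functional on the basis set of the optimisation? The calculation finds a 21.8 kcal/mol barrier in electronic energy above the reactant at its lowest located minimum at PBE0-D3(BJ)/def2-SVP//B3LYP-D3(BJ)/def2-SVP in the gas phase. Two levels remain, each with a basis set of its own. The first of them yields a 24.8 kcal/mol barrier in electronic energy above the reactant at its lowest located minimum at M06-2X/6-311+G(d,p)//B3LYP-D3(BJ)/def2-SVP in the gas phase. The second yields a 28.3 kcal/mol barrier in electronic energy above the reactant at its lowest located minimum at M06-2X/def2-TZVP//B3LYP-D3(BJ)/def2-SVP in the gas phase.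

One end of the step is still open: where do the separate products lie against the reactant? The optimised minima give a -8.7 kcal/mol reaction energy in electronic energy between the separate, relaxed molecules of the two sides at B3LYP-D3(BJ)/def2-SVP in the gas phase. The first of the other levels carries a -7.2 kcal/mol reaction energy in electronic energy between the separate, relaxed molecules of the two sides at B3LYP-D3(BJ)/def2-TZVP//B3LYP-D3(BJ)/def2-SVP in the gas phase. The next holds a -3.5 kcal/mol reaction energy in electronic energy between the separate, relaxed molecules of the two sides at PBE0-D3(BJ)/def2-SVP//B3LYP-D3(BJ)/def2-SVP in the gas phase. Then comes a -11.5 kcal/mol reaction energy in electronic energy between the separate, relaxed molecules of the two sides at M06-2X/6-311+G(d,p)//B3LYP-D3(BJ)/def2-SVP in the gas phase. The series closes with a -7.7 kcal/mol reaction energy in electronic energy between the separate, relaxed molecules of the two sides at M06-2X/def2-TZVP//B3LYP-D3(BJ)/def2-SVP in the gas phase.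

How far does each of these levels stand from the barrier of the optimisation level? Take them in the same order. Set against B3LYP-D3(BJ)/def2-SVP, B3LYP-D3(BJ)/def2-TZVP//B3LYP-D3(BJ)/def2-SVP raises the barrier, counted from the reactant at its lowest located minimum, by 4.1 kcal/mol; both barriers are in electronic energy in the gas phase. Next, set against B3LYP-D3(BJ)/def2-SVP, PBE0-D3(BJ)/def2-SVP//B3LYP-D3(BJ)/def2-SVP raises the barrier, counted from the reactant at its lowest located minimum, by 2.4 kcal/mol; both barriers are in electronic energy in the gas phase. Third in the series, set against B3LYP-D3(BJ)/def2-SVP, M06-2X/6-311+G(d,p)//B3LYP-D3(BJ)/def2-SVP raises the barrier, counted from the reactant at its lowest located minimum, by 5.4 kcal/mol; both barriers are in electronic energy in the gas phase. Closing the series, set against B3LYP-D3(BJ)/def2-SVP, M06-2X/def2-TZVP//B3LYP-D3(BJ)/def2-SVP raises the barrier, counted from the reactant at its lowest located minimum, by 8.9 kcal/mol; both barriers are in electronic energy in the gas phase.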